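The groups around the reacting atoms can be read off the left side of the drawing, `C[S@@:1](=O)[O:4][CH2:9][C:5](C(=O)C(F)(F)F)=[CH2:6]`. S1 carries a methyl group and a doubly bonded oxygen, and its third partner, O4, links it to the methylene carbon C9. C9 is joined to C5, which bears a trifluoroacetyl group and is doubly bonded to the methylene carbon C6. The right side of the drawing is `C[S@:1](=O)([CH2:6][C:5](C(=O)C(F)(F)F)=[CH2:9])=[O:4]`.

The step drawn here, read from left to right, is a [2,3] rearrangement of an allyl sulfinate to an allyl sulfone.

Between these two structures, C9-O4 breaks and C6-S1 forms. O4, bonded to carbon and to sulfur on the left, is bonded to sulfur alone on the right: O4-S1 rises to a double bond, and S1 then holds two doubly bonded oxygens beside its methyl group and C6. Along the carbon chain, C6-C5 drops to a single bond and C5-C9 rises to a double bond, which makes C9 the methylene end of the product and C6 the methylene carbon on sulfur. At the saddle point the reacting atoms S1, O4, C9, C5 and C6 form a ring of five atoms.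

Every structure stays as optimised in the gas phase; a solvent model changes the energy alone; as its zero a barrier has the reactant at its lowest located minimum; all barriers rest on electronic energies from B3LYP-D3(BJ)/def2-SVP. The barrier of this step is 30.3 kcal/mol in the gas phase, 28.5 kcal/mol in a conductor-like polarizable continuum model of toluene: a change of -1.8 kcal/mol. Looking at all 96 counted steps of this class, the median shift of the barrier is -1.7 kcal/mol; eight of ten lie between -2.4 kcal/mol and -1.4 kcal/mol; this step, itself counted, lies within that span. As for a further step of this class, take 1.7 kcal/mol off its barrier in the gas phase to estimate the one in the conductor-like model of toluene, the margin being 0.7 kcal/mol, the span's greatest distance from the median; the margin takes up the spread of the shift: how near a continuum model comes to a real solvent is another matter. On the present step 30.3 kcal/mol less 1.7 kcal/mol comes out at 28.6 kcal/mol, beside 28.5 kcal/mol computed in the conductor-like model of toluene; the two lie 0.1 kcal/mol apart, inside the margin; without the 1.7 kcal/mol of the rule the gap is 1.8 kcal/mol. Oxidised sulfur needs a larger basis than def2-SVP. On the same geometries the more reliable ωB97M-V/def2-TZVP gives this step a gas-phase barrier of 26.1 kcal/mol.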